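`FC(F)[CH2:6][OH:9].C[C:3](C)=[N:5]CC#N`

A difluoromethyl group stands on C6 of the alcohol, two methyl groups stand on C3 of the imine, and a cyanomethyl group stands on N5, in the reaction drawn as `FC(F)[CH2:6][OH:9].C[C:3](C)=[N:5]CC#N>>FC(F)[CH:6]=[O:9].C[CH:3](C)[NH:5]CC#N`. The step drawn here, read from left to right, is an uncatalysed transfer of two hydrogens from an alcohol to an imine. As drawn, H6 moves from C6 to C3 and H9 moves from O9 to N5. The bonds H6-C3 and H9-N5 form, H6-C6 and O9-H9 break, C6-O9 gains double-bond character and C3-N5 drops to a single bond.

The forecaster reasoned that the difluoromethyl group would make H6 a poor hydride donor and the product aldehyde a destabilised carbonyl. The forecaster judged that the two methyl groups would leave C3 less eager to accept hydride. The forecaster reasoned that these substituents would push the barrier toward the high end for an uncatalysed transfer. The forecaster argued that adding hydrogen to the imine should release less energy than adding it to the aldehyde. The forecaster concluded that the fluorines would add to that cost and leave the step uphill.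

The first question for the calculation is how high the climb is. Energies are given in electronic energy at ωB97M-V/def2-TZVP//B3LYP-D3(BJ)/def2-SVP in the gas phase and a barrier is counted from the separated molecules, unless something else is named. For this step the calculation finds a barrier that comes to 30.1 kcal/mol above the separated molecules, in electronic energy at ωB97M-V/def2-TZVP//B3LYP-D3(BJ)/def2-SVP in the gas phase. The blind forecast of 39.0 kcal/mol for the barrier in electronic energy above the separated molecules at ωB97M-V/def2-TZVP//B3LYP-D3(BJ)/def2-SVP in the gas phase lies 8.9 kcal/mol over the calculated value.

The same saddle point can be quoted in other kinds of energy. The first correction yields a barrier that comes to 28.7 kcal/mol above the separated molecules, in electronic energy with zero-point energy at ωB97M-V/def2-TZVP//B3LYP-D3(BJ)/def2-SVP in the gas phase. The enthalpy of activation is the heat content of the saddle point minus that of the separated molecules, with zero-point and thermal vibrational terms included. Enthalpy comes next, with a barrier that comes to 28.0 kcal/mol above the separated molecules, in enthalpy at ωB97M-V/def2-TZVP//B3LYP-D3(BJ)/def2-SVP in the gas phase. The step to free energy brings a barrier that comes to 42.1 kcal/mol above the separated molecules, in free energy (harmonic, 1 atm) at ωB97M-V/def2-TZVP//B3LYP-D3(BJ)/def2-SVP in the gas phase. A different treatment of the vibrations leads to a barrier that comes to 42.6 kcal/mol above the separated molecules, in free energy (low modes after Grimme, 1 atm) at ωB97M-V/def2-TZVP//B3LYP-D3(BJ)/def2-SVP in the gas phase. A change of standard state leads to a barrier that comes to 40.2 kcal/mol above the separated molecules, in free energy (harmonic, 1 M) at ωB97M-V/def2-TZVP//B3LYP-D3(BJ)/def2-SVP in the gas phase. Its counterpart with the vibrations treated the other way is a barrier that comes to 40.7 kcal/mol above the separated molecules, in free energy (low modes after Grimme, 1 M) at ωB97M-V/def2-TZVP//B3LYP-D3(BJ)/def2-SVP in the gas phase.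

The level of theory is the remaining variable here. On that question, one set of structures, the saddle point and the minima on both sides as optimised at B3LYP-D3(BJ)/def2-SVP, gives a barrier in electronic energy above the separated molecules in the gas phase of 18.1 kcal/mol at B3LYP-D3(BJ)/def2-SVP, 23.2 kcal/mol at PBE0-D3(BJ)/def2-TZVP, 28.3 kcal/mol at ωB97X-D/def2-TZVP and 30.1 kcal/mol at ωB97M-V/def2-TZVP. Set against the level of the geometry, from B3LYP-D3(BJ)/def2-SVP to PBE0-D3(BJ)/def2-TZVP//B3LYP-D3(BJ)/def2-SVP the barrier, counted from the separated molecules, rises by 5.1 kcal/mol; both barriers are in electronic energy in the gas phase. In the same comparison, from B3LYP-D3(BJ)/def2-SVP to ωB97X-D/def2-TZVP//B3LYP-D3(BJ)/def2-SVP the barrier, counted from the separated molecules, rises by 10.2 kcal/mol; both barriers are in electronic energy in the gas phase.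

The step leads on to the aldehyde and the amine. The path ends with a reaction energy of 2.1 kcal/mol between the minima at the two ends of the path, in electronic energy at ωB97M-V/def2-TZVP//B3LYP-D3(BJ)/def2-SVP in the gas phase. The level of the geometry gives a reaction energy of 1.0 kcal/mol between the minima at the two ends of the path, in electronic energy at B3LYP-D3(BJ)/def2-SVP in the gas phase. The two sides also show a reaction energy of 3.4 kcal/mol between the separate, relaxed molecules of the two sides, in electronic energy at ωB97M-V/def2-TZVP//B3LYP-D3(BJ)/def2-SVP in the gas phase. The blind forecast of 5.0 kcal/mol for the reaction energy in electronic energy between the separate, relaxed molecules of the two sides at ωB97M-V/def2-TZVP//B3LYP-D3(BJ)/def2-SVP in the gas phase lies 1.6 kcal/mol over the calculated value and counts as a hit.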